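Let us read the groups off the board. The diene `N#CC1=CCC=C1` meets the alkyne `O=[N+]([O-])C#CC(F)(F)F`, and with the atoms labelled we have `N#C[C:3]1=[CH:9]C[CH:8]=[CH:5]1.O=[N+]([O-])[C:2]#[C:4]C(F)(F)F>>N#C[C:3]1=[CH:5][C@@H:8]2C[C@H:9]1[C:2]([N+](=O)[O-])=[C:4]2C(F)(F)F`. On the alkyne, C2 carries the nitro group and C4 carries the trifluoromethyl group. The diene is a five-membered ring with a methylene carbon between its two ends, C8 and C9. We make two bonds, C9-C2 and C8-C4. In the product, C3-C5 rises to a double bond, while C9-C3 and C5-C8 each drop to a single bond and C2-C4 drops from a triple to a double bond.

Now the one change. The second diene is `Cl[C:3]1=[CH:9]C[CH:8]=[CH:5]1`, with a chlorine on C3 where the cyano group stood. C3 gains no new bond to the alkyne, but it stands right beside C9, which does.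

What should that swap do? The forecaster reasoned that this alkyne would draw on the electron density of the diene. It reasoned that anything draining the diene should raise the barrier. The forecaster judged that the inductive pull and the lone-pair donation of the chloro group would roughly cancel. It thought that the cyano group would pull density out of the diene and would weaken the very bond that forms at C9. The forecaster expected the chloro member to have the lower barrier, and it put a figure on the gap.

We fix our terms: energies are given in electronic energy at ωB97M-V/def2-TZVP//B3LYP-D3(BJ)/def2-SVP in the gas phase and a barrier is counted from the separated molecules, unless something else is named. Concerning the direction of the effect, the blind forecast that the chloro member would have the lower barrier holds: the barrier in electronic energy above the separated molecules at ωB97M-V/def2-TZVP//B3LYP-D3(BJ)/def2-SVP in the gas phase for the cyano member, 6.7 kcal/mol, is higher than that for the chloro member, 4.5 kcal/mol. The blind forecast of 2.5 kcal/mol for the gap by which the chloro member would lie below the other, both barriers taken in electronic energy above the separated molecules at ωB97M-V/def2-TZVP//B3LYP-D3(BJ)/def2-SVP in the gas phase, came out 0.3 kcal/mol too large, which counts as a hit. Read from one member to the other, the barrier in electronic energy above the separated molecules at ωB97M-V/def2-TZVP//B3LYP-D3(BJ)/def2-SVP in the gas phase of the chloro member lies 2.2 kcal/mol below that of the cyano member.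

Now we look at the two transition states, where the reacting atoms form a ring of six. One convention comes in here: by bond order is meant the Wiberg bond order in the IAO basis, at B3LYP-D3(BJ)/def2-SVP. The changed group stands beside C9. The bond to ask about next is C9-C2, with its partner C8-C4 on the other side of the ring. For the cyano member, C9-C2 at the transition state of the cyano member, 2.32 Å, and C8-C4, 2.34 Å, are about the same. Turning to progress along the two bonds, at the transition state of the cyano member, C8-C4 and C9-C2 are about equally far along, and at the transition state of the chloro member, C8-C4 and C9-C2 are about equally far along. Setting the two structures beside each other, the two members are about the same in the C9-C2 distance, the C8-C4 distance, the share of its change in bond order that C9-C2 has made and the share of its change in bond order that C8-C4 has made, all at the transition state. As for the position on the path, the transition state is early in both members.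

Where does the step end? The reaction energy in electronic energy between the separate, relaxed molecules of the two sides at ωB97M-V/def2-TZVP//B3LYP-D3(BJ)/def2-SVP in the gas phase for the chloro member, -57.6 kcal/mol, is lower than that for the cyano member, -56.5 kcal/mol.

One further pair of barriers remains for us to write on the board: the barrier in electronic energy above the separated molecules at B3LYP-D3(BJ)/def2-SVP in the gas phase for the cyano member, 1.5 kcal/mol, is higher than that for the chloro member, -0.8 kcal/mol.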